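`C[Si](C)(C)C[C:9](=O)[O:7]/[CH:5]=[CH:6]\[CH:2]=[N:1]\C>>C[Si](C)(C)C[C:9](=O)[N:1](C)/[CH:2]=[CH:6]\[CH:5]=[O:7]`

`C/[N:1]=[CH:2]/[CH:6]=[CH:5]\[O:7][C:9](=O)c1ccc(F)cc1>>C[N:1](/[CH:2]=[CH:6]\[CH:5]=[O:7])[C:9](=O)c1ccc(F)cc1`

One class holds both reactions shown: taken from left to right as drawn, either one is a 1,5-shift of an acyl group from oxygen to nitrogen.

The single change between the two structures is the group on C9: a (trimethylsilyl)methyl group in the (trimethylsilyl)methyl member, a 4-fluorophenyl group in the 4-fluorophenyl member. On the left-hand side each member is an open chain with an imine at one end and an enol ester at the other: N1, which bears a methyl group, is doubly bonded to C2; C2 is joined to C6; C6 is doubly bonded to C5; C5 is bound to O7; and O7 is bound to the carbonyl carbon C9. On the right-hand side each member is an amide and an aldehyde linked through a carbon-carbon double bond: N1 is bound to its methyl group, C2 and C9, and C5 is the aldehyde carbon. The right-hand side has the N1-C9 bond, which the left-hand side lacks, and the O7-C9 bond is gone. Along the chain, N1-C2 drops to a single bond, C2-C6 rises to a double bond, C6-C5 drops to a single bond and C5-O7 rises to a double bond. On both sides the changed group sits directly on C9, an atom whose bonds change, and C9 is bound to O7 on the left-hand side and to N1 on the right-hand side. In the (trimethylsilyl)methyl member a methylene carbon is the atom attached to C9, with the silicon next to that carbon; in the 4-fluorophenyl member a ring carbon is attached to C9, with the fluorine para to it.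

The four reaction energies are electronic energies, computed at B3LYP-D3(BJ)/def2-SVP; right-hand side less left-hand side, taken between the reactant and the product, each at its lowest located minimum: that is either member's reaction energy; structures are not part of the comparison: reactants and products are the gas-phase ones in both media; reaction energies are ranked with their signs, the more negative being the lower, and not ranked at 1.0 kcal/mol or less apart.

In the gas phase the (trimethylsilyl)methyl member shows a reaction energy of -6.1 kcal/mol, the 4-fluorophenyl member one of -5.9 kcal/mol; with a difference of 0.2 kcal/mol no lower member is named.

The (trimethylsilyl)methyl member's reaction energy in a conductor-like polarizable continuum model of toluene amounts to -8.0 kcal/mol, the 4-fluorophenyl member's to -6.6 kcal/mol, so that the (trimethylsilyl)methyl member lies 1.4 kcal/mol lower.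

On paper, the 4-fluorophenyl member's reaction forwards and the (trimethylsilyl)methyl member's backwards add up to an exchange, whose energy is the 4-fluorophenyl member's reaction energy less the (trimethylsilyl)methyl member's.

The shifts from the gas phase to the conductor-like model of toluene are -1.9 kcal/mol (the (trimethylsilyl)methyl member) and -0.7 kcal/mol (the 4-fluorophenyl member); that takes the difference from +0.2 kcal/mol to +1.4 kcal/mol: a change of 1.2 kcal/mol.

For 168 counted pairs from 147 reactions of the class, the median shift of a reaction energy is 1.0 kcal/mol in size, the median change of a difference 0.6 kcal/mol; eight in ten differences change by 1.2 kcal/mol or less; of 107 pairs with a lower member in the gas phase, that member is still the lower in the conductor-like model of toluene in 95, the other one in none, and the call is too close in 12; this pair is one of the pairs counted for the class.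

For one more pair from the class, no correction is applied: the difference in the gas phase is taken over in the conductor-like model of toluene, and eight times out of ten that misses by 1.2 kcal/mol or less; of the 107 ranked pairs the ranking survives in 95; single reaction energies are shifted more, but less than twice as much: 1.0 kcal/mol against 0.6 kcal/mol in the median; the accuracy of the continuum model is not what these counts test.

This pair: a change of 1.2 kcal/mol in the difference, within the 1.2 kcal/mol that covers eight pairs in ten; no ranking can be given in the gas phase; in the conductor-like model of toluene the (trimethylsilyl)methyl member is the lower.

How often such an estimate holds was counted on some computed cases of the class; for further cases it may hold less often.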